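`Fc1c(F)c(F)c([C@H:11]2[CH:9]=[CH:1][CH2:5][CH:3]=[CH:2]2)c(F)c1F`

C11 of `Fc1c(F)c(F)c([C@H:11]2[CH:9]=[CH:1][CH2:5][CH:3]=[CH:2]2)c(F)c1F` carries a pentafluorophenyl group and the hydrogen H11. The five fluorine atoms stand on that group's own ring, and two of them flank the carbon bonded to C11. C5, across the six-membered ring from C11, is a methylene carbon that carries H5 and a second hydrogen. The ring neighbours of C11 are C9 and C2, and those of C5 are C1 and C3. C9-C1 and C3-C2 are the two double bonds of this ring.

What does the drawing make of this molecule? The step is drawn as `Fc1c(F)c(F)c([C@H:11]2[CH:9]=[CH:1][CH2:5][CH:3]=[CH:2]2)c(F)c1F>>Fc1c(F)c(F)c(-[c:11]2[cH:9][cH:1][cH:5][cH:3][cH:2]2)c(F)c1F.[H][H]`. The step drawn here, read from left to right, is a loss of dihydrogen from a cyclohexa-1,4-diene to an arene.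

Which bonds to hydrogen change? H11-C11 and C5-H5 break, and H11-H5 forms. H11 comes from C11 and H5 from C5, and these two atoms make up the dihydrogen molecule. C11 ends with no hydrogen, and C5 ends with one.

What becomes of the bonds inside the ring? C11-C9, C11-C2, C1-C5 and C5-C3 gain double-bond character, while C9-C1 and C3-C2 lose double-bond character. The ring of `Fc1c(F)c(F)c(-[c:11]2[cH:9][cH:1][cH:5][cH:3][cH:2]2)c(F)c1F` that holds these atoms is a benzene ring, and C11 is the ring carbon that bears the pentafluorophenyl group.

The zero of every barrier is the reactant at its lowest located minimum; the level is B3LYP-D3(BJ)/def2-SVP throughout, and the kind of energy is electronic; the structures are the gas-phase ones throughout, and a solvent model is laid on them in single-point calculations. This step's barrier is 46.0 kcal/mol in a conductor-like polarizable continuum model of acetonitrile and 46.2 kcal/mol in the SMD (solvation model based on density) continuum model of acetonitrile: the change of model shifts the barrier by +0.2 kcal/mol. Among the steps counted for the class, 117 in all, the median of the shifts is +0.3 kcal/mol, and +0.2 kcal/mol to +0.3 kcal/mol is the span of eight in ten; this step, itself counted, lies at the lower edge of that span. If a further step of this class is in question, the estimate of the barrier in the SMD model of acetonitrile is the value in the conductor-like model of acetonitrile plus 0.3 kcal/mol; the margin that goes with the estimate is 0.1 kcal/mol, the span's greatest distance from the median; the margin is as wide as the shift scatters in the class and says nothing of a model's accuracy. Taking this step as the case, 46.0 kcal/mol plus 0.3 kcal/mol is 46.3 kcal/mol, beside 46.2 kcal/mol computed in the SMD model of acetonitrile, so that 0.1 kcal/mol lies between the two, inside the margin; the barrier in the conductor-like model of acetonitrile, left as it is, lies 0.2 kcal/mol from the value computed in the SMD model of acetonitrile.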